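Which groups sit at the reacting atoms? In `C[CH:9]1C[C:7]1(C)[CH3:5].N[CH:1]=[O:6]>>C[CH:9](C[C:7](C)=[CH2:5])[CH:1](N)[OH:6]`, C9 bears a methyl group, C7 bears two, one of them being C5, and C1 bears an amino group. In this step a carbon-carbon bond forms, a hydrogen-oxygen bond forms, a carbon-carbon bond breaks, a carbon-hydrogen bond breaks, a carbon-carbon single bond becomes a double bond and a carbon-oxygen double bond becomes a single bond; the steps of its class, steps that start from two molecules, taken from a public data set and computed anew, all share this pattern of bonds between the same elements. The class takes in which changing bonds share an atom and leaves out all else in a structure; in size the members go up to 10 non-hydrogen atoms.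

What are the two molecules? One is a cyclopropane with three methyl groups, in which C9 and C7 are adjacent ring carbons, a methylene completes the ring, and C9 also carries a hydrogen. The other is formamide, whose carbonyl group is made up of C1 and O6, with a hydrogen on C1.

Which bonds change? The ring opens as C7-C9 breaks, and C9-C1 forms, joining C9 to the carbonyl carbon. C5-H5 breaks and H5-O6 forms, which moves a hydrogen of the methyl group to the oxygen. C7-C5 rises to a double bond and C1-O6 drops to a single bond. At the saddle point the reacting atoms form a ring of six atoms: C1, C9, C7, C5, H5 and O6.

What is new in the product? It is an open chain with a methylene end on C7 and a hydroxyl group on C1.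

On geometries from B3LYP-D3(BJ)/def2-SVP throughout: electronic energies in the gas phase, with barriers from the separated molecules. 61.4 kcal/mol at B3LYP-D3(BJ)/def2-SVP, 70.5 kcal/mol at ωB97M-V/def2-TZVP: this step's barrier moves by +9.1 kcal/mol between the two. Over 48 steps of the class, computed alike, that change has a median of +9.4 kcal/mol; its middle eight tenths run from +6.9 kcal/mol to +11.7 kcal/mol: this step lies inside that span. The barrier at ωB97M-V/def2-TZVP of a next step computed alike is estimated by its barrier at B3LYP-D3(BJ)/def2-SVP with the class's median added, give or take 2.5 kcal/mol: in the class itself that held for eight of ten or more of the steps. Taken as it is, this step's barrier at B3LYP-D3(BJ)/def2-SVP misses the one at ωB97M-V/def2-TZVP by 9.1 kcal/mol; once the median is added the distance is 0.3 kcal/mol (the sum: 70.8 kcal/mol): within the allowance. This step is itself among the 48 steps counted.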